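A: In `CO[C:2]1=[N:1][C@H:8](c2cccc([N+](=O)[O-])c2)[CH2:9]1` a methoxy group sits on C2 and a nitrophenyl group on C8, while C9 is the ring methylene. N1 carries no substituent and links C2 to C8.

B: And where does this ring go?

A: The whole step reads `CO[C:2]1=[N:1][C@H:8](c2cccc([N+](=O)[O-])c2)[CH2:9]1>>CO[C:2](/[N:1]=[CH:8]/c1cccc([N+](=O)[O-])c1)=[CH2:9]`. As drawn, from left to right, this step is a four-electron ring opening of a 1-azetine.

B: Which bonds have to change?

A: C9-C8 breaks. C9-C2 rises to a double bond, and N1-C8 rises to a double bond. C2-N1 drops to a single bond.

B: Then here are the open questions. How long is C9-C8 at the saddle point? Which carbon of that bond gathers charge? How high is the climb?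

A: Take the length of the breaking bond. The calculation has C9-C8 measuring 1.57 Å at the reactant end of the path and C9-C8 measuring 2.16 Å at the transition state. By bond order is meant the Wiberg bond order in the IAO basis, by charge the IAO charge, at B3LYP-D3(BJ)/def2-SVP.

B: In those terms, how far has the breaking bond come, and where do the other three stand?

A: The saddle point has a C9-C8 bond order of 0.53 at the transition state, and C9-C8 has made 49% of its change in bond order. The other three stand at a C9-C2 bond order of 1.26, an N1-C8 bond order of 1.27 and a C2-N1 bond order of 1.47.

B: Where does that place it on the path?

A: The saddle point is central, and the path has a single stage.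

B: Now the charge on the two carbons.

A: The methylene carbon has -0.29 e on C9 at the reactant end of the path and -0.38 e on C9 at the transition state. Its partner has 0.02 e on C8 at the reactant end of the path and 0.05 e on C8 at the transition state.

B: And the climb itself?

A: Unless something else is named, an energy here is an electronic energy at ωB97M-V/def2-TZVP on geometries from B3LYP-D3(BJ)/def2-SVP in the gas phase, and a barrier is counted from the minimum at the reactant end of the path. The ring opening has a barrier of 34.8 kcal/mol in electronic energy above the minimum at the reactant end of the path at ωB97M-V/def2-TZVP//B3LYP-D3(BJ)/def2-SVP in the gas phase.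

B: Where does the step end?

A: The step ends at `C=C(/N=C/c1cccc([N+](=O)[O-])c1)OC`, with a reaction energy in electronic energy between the minima at the two ends of the path at ωB97M-V/def2-TZVP//B3LYP-D3(BJ)/def2-SVP in the gas phase that comes to 6.1 kcal/mol.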